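`[cH:7]1c(nc[c:6]([c:8]1-[c:3]1[cH:2]nn2[c:4]1[CH2:1]OCC2)[Cl:10])NC(=O)[C@H]1CCC[C@H](C1)NC(C)=O`

A: A pyridine ring and a pyrazole ring are joined by a single bond from C8 of the pyridine to C3 of the pyrazole. The pyrazole shares its C4 edge with a six-membered ring, which runs from C4 through a methylene, an oxygen and two further methylenes back to a pyrazole nitrogen. On the far side of the pyridine, an amide links the ring to a cyclohexane bearing an acetamide group.

B: The whole molecule is `[cH:7]1c(nc[c:6]([c:8]1-[c:3]1[cH:2]nn2[c:4]1[CH2:1]OCC2)[Cl:10])NC(=O)[C@H]1CCC[C@H](C1)NC(C)=O`, and its moving part is C3-C8.

A: Behind structures and energies stands a neural network potential named OrbMol v2.

B: What happens at that bond?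

A: The step is a rotation about the bond linking two aromatic rings, by way of the flat form.

B: Which atoms flank it?

A: Next to the axis, C4 belongs to a fused ring, C2 bears a hydrogen, C6 bears a chlorine and C7 bears a hydrogen.

B: The forecaster saw that this path went through the kinder of the two flat forms, with the chlorine meeting the small H2 and the methylene meeting the small H7. The forecaster reasoned that the five-membered ring splayed its substituents outward, which widened both contacts. Both contacts still looked tight, though the forecaster judged that the polarised H2 softened the chlorine contact a little, and pictured the methylene hydrogens straddling the ring plane while the fused ring puckered. The forecaster thought that both inter-ring angles would open and that the bond would stretch little. Conjugation from the electron-rich pyrazole into the electron-poor chloropyridine seemed to the forecaster to repay part of the cost, which pointed to a modest barrier. The forecaster weighed that same pull toward flatness against the two contacts and pictured a starting form clearly twisted yet short of perpendicular. The forecaster took the remote cyclohexane to stay passive.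

A: Which energy does the calculation give?

B: Energies are gas-phase electronic energy, measured from the starting form.

A: The profile passes through a saddle point 2.8 kcal/mol above the start.

B: The path began from a single starting conformer.

A: The same profile gives a barrier of 1.8 kcal/mol for the way back. The end lies 1.0 kcal/mol above the start.

B: Which atoms meet on the way over?

A: At the top of the barrier C4 faces C7 and C2 faces C6.

B: The passage with C4 facing C6 was not computed.

A: How does the geometry read? The twist about C3-C8 reads 6° at the top of the barrier, against about 35° in the starting form and about 40° in the final form. The torsion C4-C3-C8-C6 is 173° at the top of the barrier.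

B: Where C4 passes C7, the nearest approach is H1···H7 at 1.90 Å. Where C2 passes C6, H2···Cl10 closes to 2.51 Å at the top of the barrier.

A: What of the bond and its angle?

B: C3-C8 is 1.47 Å at the top of the barrier, against 1.46 Å in the starting form and 1.47 Å in the final form. The angle C3-C8-C6 is 125° in the starting form, 126° at the top of the barrier and 124° in the final form.

A: The potential imitates ωB97M-V in def2-TZVPD.

B: How did the forecaster fare? On the barrier the forecaster offered 3.6 kcal/mol, which is 0.8 kcal/mol too high.

A: The guess of 48° for the twist at the start was about 13° too wide.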